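Look at the reaction as drawn and start with what sits at the reacting atoms: `[N-:9]=[N+:6]=[O:5].C[C:4]#[C:3]c1ccccc1F>>C[c:4]1[o:5][n:6][n:9][c:3]1-c1ccccc1F`. You find a methyl group on C4 and, on C3, a phenyl ring with a fluorine on the ring carbon next to the point of attachment. The step drawn here, read from left to right, is a 1,3-dipolar cycloaddition of nitrous oxide to an alkyne. What are the two molecules? The alkyne is the one with the triple bond C4-C3, and neither of its two carbons carries a hydrogen. Nitrous oxide is a chain of three atoms, N9, N6 and O5, with N6 in the middle, drawn with a double bond to each neighbour, a positive charge on N6 and a negative charge on N9. Which end bonds to which carbon? Two bonds form: O5-C4 forms at the methyl-bearing carbon, and N9-C3 closes at the carbon that carries the fluorinated phenyl ring. What do you get? The product is a five-membered ring of C4, O5, N6, N9 and C3, drawn with no formal charges. Its ring bond C4-C3 was the triple bond of the alkyne. All barriers rest on electronic energies from B3LYP-D3(BJ)/def2-SVP; the geometries are those optimised in the gas phase, and a solvent model enters by single-point energies on them; a barrier is counted from the separated molecules. This step's barrier is 25.7 kcal/mol in the gas phase and 26.5 kcal/mol in a conductor-like polarizable continuum model of toluene: a change of +0.8 kcal/mol. Among the steps counted for the class, 99 in all, the median of the shifts is +1.0 kcal/mol, and +0.8 kcal/mol to +1.3 kcal/mol is the span of eight in ten; this step is one of the counted; it lies at the lower edge of that span. If a further step of this class is in question, the estimate of the barrier in the conductor-like model of toluene is the value in the gas phase plus 1.0 kcal/mol, plus or minus 0.3 kcal/mol, the farthest that the span runs from its median; the margin is as wide as the shift scatters in the class and says nothing of a model's accuracy. Carried out on this step, the rule gives 25.7 kcal/mol plus 1.0 kcal/mol, that is 26.7 kcal/mol, and the calculation in the conductor-like model of toluene has 26.5 kcal/mol; the two lie 0.2 kcal/mol apart, inside the margin; had nothing been added, 0.8 kcal/mol would lie between the two.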